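Question: how high is the barrier of the step below, and how long are its two changing bonds at the transition state?

The forecaster could see the structures, the bonds that change, the level, the medium and what was asked, and it could see no number of the calculation. The reaction as drawn is `n1([C@H]2[C@@H]([C@H](OC(C)=O)[C@@H](COC(C)=O)O2)OC(=O)C)c(Br)nc2c(c(Cl)[c:9]([Cl:7])cc21)Cl.[c:1]1(ccccc1)[O-:8]>>[C@H]1(O[C@H](COC(=O)C)[C@H]([C@H]1OC(C)=O)OC(C)=O)n1c2c(nc1Br)c(Cl)c(Cl)[c:9](c2)[O:8][c:1]1ccccc1.[Cl-:7]`. The step is an attack of an anionic nucleophile at a halogen-bearing aromatic carbon.

The substrate is a benzimidazole with a bromine on the carbon between the two ring nitrogens and three chlorines on the benzene ring. A sugar bearing three acetate groups sits on one nitrogen. C9 bears Cl7, with a chlorine-bearing carbon on one side and a carbon carrying hydrogen on the other. The phenoxide carries its negative charge on O8, which is bonded to C1. As drawn, C9-O8 forms and C9-Cl7 breaks.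

The forecaster reasoned that the ring bearing C9 was electron-poor but lacked strong activation. It reasoned that negative charge could spread toward the imine-type nitrogen and into the bromo-substituted azole ring. It judged a stable addition intermediate unlikely. The forecaster expected one concerted step. The forecaster pictured a transition state much like the addition adduct. The forecaster expected the new carbon-oxygen bond to be largely made and somewhat longer than a finished aryl ether bond. It expected C9-Cl7 to be only moderately stretched since the departing chloride should take up charge late. The forecaster argued that contacts between the partners would stabilise them before attack. It reasoned that much of this stabilisation would be lost when charge moved into the ring. Dearomatisation should cost further energy. The forecaster judged phenoxide a rather weak nucleophile. The forecaster concluded with one figure for the barrier and one length for each changing bond.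

Both geometries and energies are those of OrbMol v2, which is a neural network potential. Barriers start from the partners' complex, as gas-phase free energy (Grimme's treatment of low modes, 298 K, 1 atm). GFN2-xTB supplied the Wiberg bond orders and the charges.

This step has a barrier that comes to 31.6 kcal/mol. The blind forecast of 23.0 kcal/mol for the barrier lay 8.6 kcal/mol too low. The same step has a reaction energy that comes to -16.4 kcal/mol from start to end of the path, the products staying together as one complex. The start is one located arrangement of the partners, in one conformer, which need not be the lowest.

Now the bond that forms. The product shows a C9-O8 length of 1.37 Å at the product end of the path, and the transition state shows C9-O8 at 1.76 Å in the transition structure. The forecast of 1.82 Å for C9-O8 lay 0.06 Å too long. The optimised saddle point carries C9-O8 with a bond order of 0.53, and beside it stands C1-O8 with a bond order of 1.15. The phenoxide has given up electron density at the saddle point, and the substrate has taken up electron density at the saddle point.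

Now the bond that breaks. The saddle point carries C9-Cl7 with a bond order of 0.91 at the transition state. The reactant shows C9-Cl7 of length 1.73 Å at the path's start, and the transition state shows C9-Cl7 of length 1.79 Å at the saddle. The guess of 2.10 Å for C9-Cl7 was 0.31 Å too long. The potential imitates ωB97M-V/def2-TZVPD. To match DFT on like steps, the energy of the saddle point was lowered by three tenths of a kcal/mol.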